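At the reactant end there are two separate molecules and every bond is still as drawn. One is methyl azide, `C[N:2]=[N+:3]=[N-:6]`, a chain of three nitrogens with the methyl group on N2, a formal positive charge on the middle atom N3 and a formal negative charge on the terminal atom N6. The other is the unsaturated aldehyde `C/[CH:4]=[CH:7]/C=O`, in which C4 carries the methyl group and C7 carries the aldehyde group. The product is `C[N:2]1[N:3]=[N:6][C@H:7](C=O)[C@H:4]1C`, a ring of five atoms made up of the three nitrogens and the two alkene carbons.

Reading the drawings side by side tells me what has to happen. N2-C4 forms, which joins the methyl-bearing nitrogen to the methyl-bearing carbon. N6-C7 forms, which joins the terminal nitrogen to the carbon next to the aldehyde. C4-C7 drops to a single bond. N2-N3 drops to a single bond as well, and the formal charges on N3 and N6 are gone in the product. At the transition state the reacting atoms form a ring of five atoms, with the aldehyde's carbonyl group s-cis to the reacting C4-C7 double bond.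

That leaves me with the questions a drawing cannot answer. How long are the two new bonds at chosen places on the way, and what does the energy stand at there? Where on the way does the transition state lie? Does the path pass through any intermediate? How high is the climb?

Two conventions need fixing, since energies and bond orders come next. For the energies, the level is B3LYP-D3(BJ)/def2-SVP in the gas phase and the energies are given in electronic energy, unless something else is named; a barrier is counted from the complex of the two partners. For the bonding, by bond order is meant the Wiberg bond order in the IAO basis.

I start on the way up and look at the two gaps between nitrogen and carbon: 23% into the stretch of the path in which the bonds change, the electronic energy at B3LYP-D3(BJ)/def2-SVP in the gas phase stands at 14.3 kcal/mol above the complex of the two partners; N2-C4 is 2.21 Å long (bond order 0.20), N6-C7 is 2.49 Å long (0.12).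

The place of the saddle point is the next thing to settle, and in the calculation the transition state lies at 41% of the stretch of the path in which the bonds change. On its character, judged by how far the bond changes have come, the transition state is early.

The next thing to look at is the same pair of contacts just beyond the top: 51% into the stretch of the path in which the bonds change, the electronic energy at B3LYP-D3(BJ)/def2-SVP in the gas phase stands at 16.0 kcal/mol above the complex of the two partners; N2-C4 is 1.89 Å long (bond order 0.55), N6-C7 is 2.21 Å long (0.40).

For each new bond there is also a marker of its own progress. For the bond at the methyl-bearing carbon, N2-C4 is half changed at 46% of the stretch of the path in which the bonds change. For the bond at the carbon beside the aldehyde, N6-C7 is half changed at 59% of that stretch.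

Is there a resting place anywhere between the two ends? According to the computed profile, the path runs in one stage.

What remains is the height of the climb. The path itself has a barrier of 17.3 kcal/mol in electronic energy above the complex of the two partners at B3LYP-D3(BJ)/def2-SVP in the gas phase. Energies recomputed on the same geometries give a barrier of 20.2 kcal/mol in electronic energy above the complex of the two partners at ωB97M-V/def2-TZVP//B3LYP-D3(BJ)/def2-SVP in the gas phase.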